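`C/[CH:9]=[CH:7]/[CH:3]=[CH:6]/CO.O=C[CH:8]=[CH2:2]>>C[C@H:9]1[CH:7]=[CH:3][C@@H:6](CO)[C@H:8](C=O)[CH2:2]1`

`CO/[CH:6]=[CH:3]/[CH:7]=[CH:9]/C.O=C[CH:8]=[CH2:2]>>CO[C@@H:6]1[CH:3]=[CH:7][C@H:9](C)[CH2:2][C@H:8]1C=O`

One class holds both reactions shown: taken from left to right as drawn, either one is a Diels-Alder reaction.

Both members take the same aldehyde on the left-hand side: its carbon-carbon double bond is C2-C8, and the formyl group stands on C8. Its partner on that side is a four-carbon diene chain running C9, C7, C3, C6, with a methyl group on C9 and double bonds at C9-C7 and C3-C6. The right-hand side of each reaction is one molecule with a six-membered carbon ring. That ring runs C9, C7, C3, C6, C8, C2. Two bonds form, C9-C2 and C6-C8, and they close it. C9-C7 drops to a single bond. C3-C6 drops to a single bond. C2-C8 drops to a single bond. C7-C3 rises to a double bond.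

The one group that changes stands on C6. In the hydroxymethyl member it is a hydroxymethyl group, joined to C6 through its carbon. In the methoxy member it is a methoxy group, joined to C6 through its oxygen. On the left-hand side, C6 is the end of the diene chain. On the right-hand side, C6 is a ring atom bonded to C8. On both sides, the group therefore stands directly on an atom whose bonds change.

The four numbers rest on the structures optimised at B3LYP-D3(BJ)/def2-SVP; reaction energies are ranked with their signs, the more negative being the lower, and not ranked at 1.0 kcal/mol or less apart; the four reaction energies are electronic energies, computed for the gas phase; a reaction energy is, for both members, the difference between the separate, relaxed molecules of the two sides, left-hand side subtracted from right-hand side.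

At B3LYP-D3(BJ)/def2-SVP, -43.0 kcal/mol is computed as the reaction energy of the hydroxymethyl member, -36.2 kcal/mol as that of the methoxy member, so that the hydroxymethyl member lies 6.8 kcal/mol lower.

Taken at B3LYP-D3(BJ)/def2-TZVP, the reaction energy is -34.4 kcal/mol in the hydroxymethyl member's case and -28.9 kcal/mol in the methoxy member's: a difference of 5.5 kcal/mol, and the hydroxymethyl member lies lower.

Run the methoxy member's reaction forwards and the hydroxymethyl member's backwards, on paper: the energy of that exchange is the methoxy member's reaction energy less the hydroxymethyl member's.

The hydroxymethyl member's reaction energy shifts by +8.6 kcal/mol between B3LYP-D3(BJ)/def2-SVP and B3LYP-D3(BJ)/def2-TZVP; the methoxy member's shifts by +7.3 kcal/mol; with its sign, the difference is +6.8 kcal/mol before and +5.5 kcal/mol after the change, 1.3 kcal/mol apart.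

From 3,825 reactions of this class 3,580 pairs were formed and counted: a pair's difference changes by a median of 0.4 kcal/mol, against 7.7 kcal/mol for a reaction energy alone, both as sizes; in eight pairs out of ten the change is 0.9 kcal/mol or less; a lower member is named at B3LYP-D3(BJ)/def2-SVP in 2,304 pairs; at B3LYP-D3(BJ)/def2-TZVP that member stays lower in 2,049, gives way in 27, and the call is too close in 228; that count includes this pair.

If a further pair from the class is to be judged, carry the difference at B3LYP-D3(BJ)/def2-SVP over unchanged; eight times out of ten the difference at B3LYP-D3(BJ)/def2-TZVP lies within 0.9 kcal/mol of that; in 2,049 of the 2,304 ranked pairs the lower member stays the same; the 0.4 kcal/mol of a difference compares with 7.7 kcal/mol for a reaction energy on its own: at least double; the 0.9 kcal/mol reflects how the differences scatter, not how accurate either level is.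

This pair's own difference changes by 1.3 kcal/mol between the two settings, outside the rule's 0.9 kcal/mol; the hydroxymethyl member stays the lower member, at B3LYP-D3(BJ)/def2-SVP and at B3LYP-D3(BJ)/def2-TZVP.

How often such an estimate holds was counted on some computed cases of the class; for further cases it may hold less often.

With the geometries unchanged, a better level, ωB97M-V/def2-TZVP, gives reaction energies of -44.4 kcal/mol for the hydroxymethyl member and -39.2 kcal/mol for the methoxy member.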